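Look at `CO[C@H]1[C@H](C=O)[C@H:8]2[C:4](=O)[O:9][C@@H:5]1[CH:3]=[CH:1]2>>O=[C:4]=[O:9].CO[C@H]1[C@H](C=O)[CH:8]=[CH:1][CH:3]=[CH:5]1` and ask which bonds have to be made and broken: two must break, C8-C4 and C5-O9.

The step drawn here, read from left to right, is a retro-Diels-Alder loss of carbon dioxide from the bicyclic adduct of a 2-pyrone and an alkene.

What do you have on the left? You have `CO[C@H]1[C@H](C=O)[C@@H:8]2[CH:1]=[CH:3][C@H:5]1[O:9][C:4]2=O`, a single bridged lactone. The carbonyl carbon C4 and the ring oxygen O9 form a two-atom bridge between the bridgehead carbons C8 and C5. A second bridge is the double bond C1-C3, with C1 on C8 and C3 on C5. The third bridge has two saturated carbons: the formyl group stands on the one joined to C8, and the methoxy group on the one joined to C5.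

And on the right? There are two molecules. One is `O=[C:4]=[O:9]`, carbon dioxide, which holds C4 and O9. The other is `CO[C@@H]1C=CC=C[C@H]1C=O`, a cyclohexadiene, and its six-membered ring carries the formyl and methoxy groups on neighbouring saturated carbons.

Which bonds are made, then? You will find no pair of atoms joined on the right that was unjoined on the left. The making happens between atoms already bonded: C8-C1 rises to a double bond, and C3-C5 rises to a double bond. O9-C4 also rises to a double bond, while C1-C3 drops to a single bond. C8 and C5, bridgeheads on the left, are alkene carbons on the right, each with one hydrogen.

Everything here is at B3LYP-D3(BJ)/def2-SVP in the gas phase, the geometries and harmonic frequencies too; the class is one in which one molecule becomes two; each reaction energy is the difference between the separate, relaxed molecules of the two sides: what the product side has, less what the reactant side has; free energies are for ideal gases at 298.15 K, each species at 1 atm.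

This step has an electronic reaction energy of -2.9 kcal/mol; in free energy it stands at -18.3 kcal/mol: a correction of -15.4 kcal/mol.

-12.9 kcal/mol is the entropy term by itself: splitting one molecule into two trades vibration for translation and rotation; the remaining -2.5 kcal/mol of the correction comes from zero-point energy and thermal enthalpy.

Class aside, over 8,144 computed steps in which one molecule becomes two, none larger than 24 non-hydrogen atoms, the corrections centre on a median of -15.1 kcal/mol, with four in five between -17.1 kcal/mol and -13.3 kcal/mol; for a step whose class is not counted, that gives: electronic reaction energy less 15.1 kcal/mol, margin 2.0 kcal/mol. That margin comes from the steps counted, most of which lose a small molecule, and does not hold for every class: many steps that split a molecule take off about 18 kcal/mol.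

In this class by itself 384 steps are counted: a median correction of -15.2 kcal/mol, with four in five from -15.6 kcal/mol to -14.8 kcal/mol; this step lies inside that range.

Knowing the class sharpens the estimate: take 15.2 kcal/mol off the electronic reaction energy of a further step to reach the one in free energy, margin 0.4 kcal/mol, that range's farthest reach from its median; a margin here is on the correction alone, not on the reaction energy's own accuracy.

On this step the coarser rule gives -18.0 kcal/mol against -18.3 kcal/mol computed: 0.3 kcal/mol apart, inside the coarser rule's margin of 2.0 kcal/mol.

By the class's rule the estimate is -2.9 kcal/mol less 15.2 kcal/mol, or -18.1 kcal/mol: a gap of 0.2 kcal/mol to the computed -18.3 kcal/mol, inside that rule's margin of 0.4 kcal/mol; on this step the class's rule is the closer of the two.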